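The bonds to be made in `C1C[N+:4]([O-:5])=[CH:7]C1.C/[CH:3]=[N:6]/C>>C[C@H:3]1[C@@H:7]2CCC[N:4]2[O:5][N:6]1C` are C7-C3 and O5-N6. As drawn, from left to right, this step is a 1,3-dipolar cycloaddition of a nitrone to an imine. This way round is one of two ways in which these two partners could add; calculation alone does not settle which way such partners take in an experiment. The nitrone `[O-:5][N+:4]1=[CH:7]CCC1` is a five-membered ring of N4, C7 and three methylene carbons. N4 bears the formal positive charge and carries O5, which bears the formal negative charge. N4 is double-bonded to C7, a ring carbon with one hydrogen. The imine `C/[CH:3]=[N:6]/C` has C3, which bears a methyl group and one hydrogen, double-bonded to N6, which bears a methyl group of its own. C7-C3 joins the carbon ends of the two double bonds, and O5-N6 joins the nitrone oxygen to the imine nitrogen. C7-N4 drops to a single bond, and C3-N6 drops to a single bond. The product `C[C@H:3]1[C@@H:7]2CCC[N:4]2[O:5][N:6]1C` carries no formal charge. Its new five-membered ring consists of C3, C7, N4, O5 and N6, and it shares C7-N4 with the ring of the nitrone. C3 and C7 are stereocentres in this bicyclic product, and N4 is bonded to O5, C7 and a methylene carbon. Every barrier here is an electronic energy at B3LYP-D3(BJ)/def2-SVP; as its zero a barrier has the separated molecules; no structure was relaxed in a solvent model: each such model acts on the gas-phase geometries as they are. This step's barrier is 21.9 kcal/mol in the gas phase and 23.4 kcal/mol in a conductor-like polarizable continuum model of acetonitrile, and the shift is +1.5 kcal/mol. Across the 63 steps counted in this class, a median shift of +3.7 kcal/mol is found, and a span of +2.4 kcal/mol to +4.8 kcal/mol for eight of ten; this step, itself not counted, lies below that span; like most steps that carry a note of their own, this step was left out of the count. Turning to a further step of this class, the class's rule gives that step's barrier in the conductor-like model of acetonitrile as the one in the gas phase plus 3.7 kcal/mol, in most cases within 1.3 kcal/mol, the span's greatest distance from the median; the margin tells how well the one medium's barrier can stand in for the other's, nothing on the continuum model's accuracy. Carried out on this step, the rule gives 21.9 kcal/mol plus 3.7 kcal/mol, that is 25.6 kcal/mol; the calculation in the conductor-like model of acetonitrile gives 23.4 kcal/mol; the two lie 2.2 kcal/mol apart, outside the margin; without the 3.7 kcal/mol of the rule the gap is 1.5 kcal/mol, the smaller of the two: here the 3.7 kcal/mol takes the estimate further off.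

How often such an estimate holds was counted on some computed cases of the class; for further cases it may hold less often.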